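As drawn, the two trienes `[CH2:5]=[CH:6]/[CH:3]=[CH:1]\[C:9](=[CH2:2])C(F)(F)F` and `[CH2:5]=[CH:6]/[CH:3]=[CH:1]\[C:9](=[CH2:2])Cl` differ in one group, the substituent on C9: a trifluoromethyl group in one member, a chlorine atom in the other. The new bond C5-C2 forms between the two ends of the chain, and C2 is the methylene end attached to C9, so the varied group stands next to an atom that gains a bond. C9 is itself part of the reacting array: C9-C2 drops to a single bond and C1-C9 rises to a double bond. C3-C1 and C5-C6 drop to single bonds, while C6-C3 rises to a double bond.

The forecaster reasoned that the lone pairs of chlorine would feed density into the cyclic overlap and ease the closure. It thought the trifluoromethyl group would drain density slightly from the pi system and offer no such help. The forecaster pictured the group on C9 pressed toward the hydrogen on C1 and the methylene at C2, and expected a tetrahedral group to suffer more from this than a single chlorine atom. The forecaster concluded that the chloro member would have the lower barrier and that a definite gap would separate the two members.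

Barriers are counted from the reactant at its lowest located minimum; unless something else is named they are given in electronic energy, in the gas phase, at ωB97M-V/def2-TZVP//B3LYP-D3(BJ)/def2-SVP. On the direction of the difference, the blind forecast that the chloro member would have the lower barrier does not hold: the barrier in electronic energy above the reactant at its lowest located minimum at ωB97M-V/def2-TZVP//B3LYP-D3(BJ)/def2-SVP in the gas phase for the trifluoromethyl member, 25.5 kcal/mol, is lower than that for the chloro member, 26.9 kcal/mol. The blind forecast of 1.5 kcal/mol for the gap by which the chloro member would lie below the other, both barriers taken in electronic energy above the reactant at its lowest located minimum at ωB97M-V/def2-TZVP//B3LYP-D3(BJ)/def2-SVP in the gas phase, came out 2.9 kcal/mol too large. In the calculation, the barrier in electronic energy above the reactant at its lowest located minimum at ωB97M-V/def2-TZVP//B3LYP-D3(BJ)/def2-SVP in the gas phase of the chloro member lies 1.4 kcal/mol above that of the trifluoromethyl member.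

What does each transition state look like at the bond that closes? The bond to ask about is C5-C2, which ends on the methylene carbon attached to the varied position. In the optimised structures, C5-C2 at the transition state of the trifluoromethyl member, 2.26 Å, and that bond at the transition state of the chloro member, 2.28 Å, are about the same. For the progress of the bonds along the path, by bond order is meant the Wiberg bond order in the IAO basis, at B3LYP-D3(BJ)/def2-SVP. Across the two members, the transition state is central in both members.

And where does the step end? Each product carries its group on C9 inside the new ring, as `FC(F)(F)C1=CC=CCC1` and `ClC1=CC=CCC1`. For the two sides of the step, the reaction energy in electronic energy between the separate, relaxed molecules of the two sides at ωB97M-V/def2-TZVP//B3LYP-D3(BJ)/def2-SVP in the gas phase for the trifluoromethyl member, -25.9 kcal/mol, is lower than that for the chloro member, -24.0 kcal/mol. With the method that supplied the geometries, the barrier in electronic energy above the reactant at its lowest located minimum at B3LYP-D3(BJ)/def2-SVP in the gas phase for the chloro member, 25.5 kcal/mol, is higher than that for the trifluoromethyl member, 24.0 kcal/mol.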